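`COc1ccccc1[C:8]1=[CH:1][C@@H:6](C)[C:3](=[O:7])[CH2:5]1`

The bonds at issue are C6-C3 and C5-C3 and the four around them, in the reaction `COc1ccccc1[C:8]1=[CH:1][C@@H:6](C)[C:3](=[O:7])[CH2:5]1>>COc1ccccc1[C:8](/[CH:1]=[CH:6]\C)=[CH2:5].[C-:3]#[O+:7]`. The step drawn here, read from left to right, is a cheletropic loss of carbon monoxide from a cyclic ketone to a diene. The reactant `COc1ccccc1[C:8]1=[CH:1][C@@H:6](C)[C:3](=[O:7])[CH2:5]1` is built on a five-membered ring of C8, C1, C6, C3 and C5. C3 is the carbonyl carbon of the ketone: it has a double bond to O7 and single bonds to the ring atoms C6 and C5. The ring holds one carbon-carbon double bond, C1-C8, drawn between the atoms C1 and C8. C1 bears one hydrogen. C8 bears a benzene ring, and that ring has a methoxy group on the carbon next to the point of attachment. C6 bears a methyl group and one hydrogen and is the one stereocentre of the molecule. C5 is a methylene carbon with two hydrogens.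

Two bonds break, C6-C3 and C5-C3. Both belong to C3, so C3 and O7 separate from the ring as one unit, and C3-O7 rises to a triple bond in `[C-:3]#[O+:7]`, drawn with a formal negative charge on C3 and a formal positive charge on O7. The other product, `[CH2:5]=[C:8](/[CH:1]=[CH:6]\C)c1ccccc1OC`, is an open-chain diene. C6-C1 rises to a double bond, drawn with C8 and the methyl group on the same side, and C8-C5 rises to a double bond that ends in a methylene group, while C1-C8 drops to a single bond between the two. C6 now bears its methyl group and one hydrogen on a doubly bonded carbon and is no stereocentre, and C8 keeps the methoxy-substituted benzene ring.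

Counted from the reactant at its lowest located minimum; in this class one molecule passes through the saddle point; all at B3LYP-D3(BJ)/def2-SVP, geometries and harmonic frequencies too, as an ideal gas at 298.15 K and 1 atm. A Gibbs free energy of activation adds to the electronic barrier the changes in zero-point energy, thermal enthalpy and, times minus the temperature, entropy. In electronic energy 59.3 kcal/mol, in free energy 56.0 kcal/mol: this reaction's correction comes to -3.3 kcal/mol. The entropy term alone comes to -0.9 kcal/mol: a single molecule keeps its translation and nearly all its rotation on the way to the saddle point. 383 reactions counted for the class: a median correction of -3.0 kcal/mol, four in five between -3.6 kcal/mol and -2.4 kcal/mol; here it lies inside that range. Taking 3.0 kcal/mol off the electronic barrier of each of these reactions gave the one in free energy to within 0.6 kcal/mol in at least four cases in five: the margin to keep. Here: 59.3 kcal/mol less 3.0 kcal/mol leaves 56.3 kcal/mol, against 56.0 kcal/mol computed: 0.3 kcal/mol apart, inside the margin.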